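Can a calculation separate the four routes by which `[CH2:1]=[CH:9][C:8](=[CH2:6])CC` and `[CH2:7]=[CH:3]C=O` close a six-membered ring? The diene carries its ethyl group on C8, and its two methylene ends are C1 and C6. The partner has its methylene end at C7, and C3 bears the aldehyde group. Two new bonds close the ring, and the ends can pair up in two ways.

In the para pairing, C1-C3 and C6-C7 form: `CC[C:8]([CH:9]=[CH2:1])=[CH2:6].O=C[CH:3]=[CH2:7]>>CC[C:8]1=[CH:9][CH2:1][C@@H:3](C=O)[CH2:7][CH2:6]1`. This route leads to `CC[C:8]1=[CH:9][CH2:1][C@@H:3](C=O)[CH2:7][CH2:6]1`, where C9 and C1 stand between C8 and C3 on one side of the ring. In the meta pairing, C1-C7 and C6-C3 form: `CC[C:8]([CH:9]=[CH2:1])=[CH2:6].O=C[CH:3]=[CH2:7]>>CC[C:8]1=[CH:9][CH2:1][CH2:7][C@@H:3](C=O)[CH2:6]1`. This route leads to `CC[C:8]1=[CH:9][CH2:1][CH2:7][C@@H:3](C=O)[CH2:6]1`, where C6 stands between C8 and C3. In both pairings C9-C8 rises to a double bond, while C1-C9, C8-C6 and C3-C7 drop to single bonds. Each pairing also goes by two shape names, endo and exo. That gives four paths: exo para, endo meta, endo para and exo meta. Do the barriers separate the pairings, the shape names, or both? And within each path, which new bond has come further?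

On all four paths the reacting atoms form a ring of six atoms at the transition state, with the diene s-cis. How far have the new bonds come there? The charges are IAO charges and the bond orders are of Wiberg's kind, in the IAO basis, at B3LYP-D3(BJ)/def2-SVP. Start with the exo para route: the two forming bonds have made 34% of their change in bond order on average at the transition state of the exo para path, and the optimised structure has a synchronicity of 0.66 at the transition state of the exo para path. Next, the two forming bonds have made 34% of their change in bond order on average at the transition state of the endo meta path, with a synchronicity of 0.63 at the transition state of the endo meta path. Then the two forming bonds have made 31% of their change in bond order on average at the transition state of the endo para path, with a synchronicity of 0.62 at the transition state of the endo para path. Lastly, the two forming bonds have made 34% of their change in bond order on average at the transition state of the exo meta path, with a synchronicity of 0.70 at the transition state of the exo meta path.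

Now for the heights of these four saddle points. Energies are given in electronic energy at ωB97M-V/def2-TZVP//B3LYP-D3(BJ)/def2-SVP in the gas phase, unless something else is named, and a barrier is counted from the separated molecules. In rising order of the barrier in electronic energy above the separated molecules at ωB97M-V/def2-TZVP//B3LYP-D3(BJ)/def2-SVP in the gas phase: the endo para path, 15.7 kcal/mol, and the endo meta path, 16.0 kcal/mol, about the same; the exo para path, 17.4 kcal/mol, and the exo meta path, 17.8 kcal/mol, about the same. Look closely at the two endo routes: the barrier in electronic energy above the separated molecules at ωB97M-V/def2-TZVP//B3LYP-D3(BJ)/def2-SVP in the gas phase of the endo meta path and that of the endo para path lie 0.3 kcal/mol apart, which counts as about the same. Can one of them be named? The endo para path and the endo meta path lie too close to name a winner. Two gaps remain to be read. The barrier in electronic energy above the separated molecules at ωB97M-V/def2-TZVP//B3LYP-D3(BJ)/def2-SVP in the gas phase of the exo para path lies 1.7 kcal/mol above that of the endo para path. Beside it, the barrier in electronic energy above the separated molecules at ωB97M-V/def2-TZVP//B3LYP-D3(BJ)/def2-SVP in the gas phase of the exo meta path lies 2.1 kcal/mol above that of the endo para path.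

What sets the transition states apart? Take the two new bonds in each pairing. In the para pairing, at the transition state of the exo para path, C6-C7 is further along than C1-C3, and at the transition state of the endo para path, C6-C7 is further along than C1-C3. In the meta pairing, C1-C7 is further along than C6-C3 at the transition state of the endo meta path, and at the transition state of the exo meta path, C1-C7 is further along than C6-C3. As for the position along the path, the transition state is early in all four paths.

The atom carrying the aldehyde group is worth a look on each route. The para pairing has a charge of -0.21 e on C3 at the transition state of the exo para path and a charge of -0.21 e on C3 at the transition state of the endo para path. The meta pairing has a charge of -0.19 e on C3 at the transition state of the endo meta path and a charge of -0.20 e on C3 at the transition state of the exo meta path.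

And the products at the end of each route? In rising order of the reaction energy in electronic energy between the separate, relaxed molecules of the two sides at ωB97M-V/def2-TZVP//B3LYP-D3(BJ)/def2-SVP in the gas phase: the endo meta path, -46.0 kcal/mol, and the exo meta path, -46.0 kcal/mol, and the endo para path, -45.8 kcal/mol, and the exo para path, -45.8 kcal/mol, about the same.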